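You need two new bonds in this step, and you read them off the labels in `COC/[CH:6]=[N+:5]1/CCC(=O)[N-:1]1.[CH2:3]=[O:4]>>COC[C@@H:6]1[N:5]2CCC(=O)[N:1]2[O:4][CH2:3]1`: C6-C3 and N1-O4. In the same step, C6-N5 drops to a single bond, and C3-O4 drops to a single bond. What do you see on the left? N5 carries the formal plus charge and N1 the formal minus charge, and both stand in a five-membered ring with a carbonyl group bonded to N1. C6 is doubly bonded to N5 and bears the methoxymethyl chain. The partner is formaldehyde, with C3 as its carbon and O4 as its oxygen. Now count the new ring in the product: C6, C3, O4, N1 and N5, five atoms.

As drawn, from left to right, this step is a 1,3-dipolar cycloaddition of an azomethine imine to a carbonyl group. This way round is one of two ways in which these two partners could add; calculation alone does not settle which way such partners take in an experiment.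

What is open? How high is the barrier to this saddle point, what is the reaction energy, and how far does each number differ from one level to the next? The saddle point and the minima on both sides were optimised at B3LYP-D3(BJ)/def2-SVP, and every other level you meet is a single point on those geometries. Here the level is B3LYP-D3(BJ)/def2-SVP in the gas phase, energies are told in electronic energy and a barrier is measured from the separated molecules, save where something else is named.

So how high is the saddle point? The calculation gives a barrier that comes to 13.6 kcal/mol above the separated molecules, in electronic energy at B3LYP-D3(BJ)/def2-SVP in the gas phase. Between the two sides of the step you find a reaction energy of 8.4 kcal/mol between the separate, relaxed molecules of the two sides, in electronic energy at B3LYP-D3(BJ)/def2-SVP in the gas phase.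

Now take out the dispersion term and keep the basis set. What does the step cost then? You find a barrier that comes to 20.6 kcal/mol above the separated molecules, in electronic energy at B3LYP/def2-SVP//B3LYP-D3(BJ)/def2-SVP in the gas phase. For the two sides, this gives a reaction energy of 14.4 kcal/mol between the separate, relaxed molecules of the two sides, in electronic energy at B3LYP/def2-SVP//B3LYP-D3(BJ)/def2-SVP in the gas phase. At B3LYP-D3(BJ)/def2-SVP, in electronic energy, the D3(BJ) dispersion term lowers the barrier, counted from the separated molecules, by 7.0 kcal/mol.

Next, keep the dispersion term and change the basis set. The step now has a barrier that comes to 12.2 kcal/mol above the separated molecules, in electronic energy at B3LYP-D3(BJ)/6-31G(d)//B3LYP-D3(BJ)/def2-SVP in the gas phase. Its two sides are separated by a reaction energy of 7.4 kcal/mol between the separate, relaxed molecules of the two sides, in electronic energy at B3LYP-D3(BJ)/6-31G(d)//B3LYP-D3(BJ)/def2-SVP in the gas phase. Set against B3LYP-D3(BJ)/def2-SVP, B3LYP-D3(BJ)/6-31G(d)//B3LYP-D3(BJ)/def2-SVP lowers the barrier, counted from the separated molecules, by 1.4 kcal/mol; both barriers are in electronic energy in the gas phase.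

Stay with that basis set and change the functional. What do you get? The saddle point now comes with a barrier that comes to 15.3 kcal/mol above the separated molecules, in electronic energy at M06-2X/6-31G(d)//B3LYP-D3(BJ)/def2-SVP in the gas phase. The calculation pairs it with a reaction energy of 0.9 kcal/mol between the separate, relaxed molecules of the two sides, in electronic energy at M06-2X/6-31G(d)//B3LYP-D3(BJ)/def2-SVP in the gas phase. Set against B3LYP-D3(BJ)/def2-SVP, M06-2X/6-31G(d)//B3LYP-D3(BJ)/def2-SVP raises the barrier, counted from the separated molecules, by 1.7 kcal/mol; both barriers are in electronic energy in the gas phase.

The next level differs from the geometry's own in functional and basis set, and it keeps the dispersion term. There you read a barrier that comes to 14.9 kcal/mol above the separated molecules, in electronic energy at PBE0-D3(BJ)/def2-TZVP//B3LYP-D3(BJ)/def2-SVP in the gas phase. Beside it stands a reaction energy of 5.8 kcal/mol between the separate, relaxed molecules of the two sides, in electronic energy at PBE0-D3(BJ)/def2-TZVP//B3LYP-D3(BJ)/def2-SVP in the gas phase. Set against B3LYP-D3(BJ)/def2-SVP, PBE0-D3(BJ)/def2-TZVP//B3LYP-D3(BJ)/def2-SVP raises the barrier, counted from the separated molecules, by 1.3 kcal/mol; both barriers are in electronic energy in the gas phase.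

One more level remains, different again in functional and basis set. How high is the saddle point there? You find a barrier that comes to 17.3 kcal/mol above the separated molecules, in electronic energy at ωB97X-D/6-311+G(d,p)//B3LYP-D3(BJ)/def2-SVP in the gas phase. The two sides come out with a reaction energy of 7.9 kcal/mol between the separate, relaxed molecules of the two sides, in electronic energy at ωB97X-D/6-311+G(d,p)//B3LYP-D3(BJ)/def2-SVP in the gas phase. Set against B3LYP-D3(BJ)/def2-SVP, ωB97X-D/6-311+G(d,p)//B3LYP-D3(BJ)/def2-SVP raises the barrier, counted from the separated molecules, by 3.7 kcal/mol; both barriers are in electronic energy in the gas phase.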